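Before any number, what do the drawn structures say? The first reactant, `[CH2:8]=[CH2:2]`, is two methylene ends, C8 and C2, joined by a double bond and bearing nothing but hydrogen. The second reactant, `[H]/N=C\[C:9](=N/[H])[NH:1]C`, has a carbon C9 that holds three things: a double bond to an imine nitrogen, a neighbouring carbon that is itself an imine carbon, and the nitrogen N1, which bears one hydrogen and a methyl group.

In the product `[H]/N=C\[C:9](=N/[H])[CH2:8][CH2:2][NH:1]C` the two methylene carbons stand between C9 and N1. So C8-C9 forms, C2-N1 forms, N1-C9 breaks, and C2-C8 drops to a single bond. At the saddle point the reacting atoms N1, C2, C8 and C9 form a ring of four atoms. Saddle point and minima were optimised at B3LYP-D3(BJ)/def2-SVP; each other level is a single point on those structures.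

What has to be fixed before an energy means anything? The convention: what follows is electronic energy at B3LYP-D3(BJ)/def2-SVP in the gas phase wherever nothing else is named, with each barrier counted from the separated molecules.

How does the number for this one step differ when another level is taken on the same structures? For the first of them, set against B3LYP-D3(BJ)/def2-SVP, M06-2X/def2-TZVP//B3LYP-D3(BJ)/def2-SVP raises the barrier, counted from the separated molecules, by 3.6 kcal/mol, both in electronic energy in the gas phase. For the second, set against B3LYP-D3(BJ)/def2-SVP, ωB97M-V/def2-TZVP//B3LYP-D3(BJ)/def2-SVP raises the barrier, counted from the separated molecules, by 4.5 kcal/mol, both in electronic energy in the gas phase.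

And how high is the barrier itself at each of the three levels? In the calculation, the barrier in electronic energy above the separated molecules in the gas phase, always with the saddle point and the minima on both sides as optimised at B3LYP-D3(BJ)/def2-SVP, comes to 51.2 kcal/mol at B3LYP-D3(BJ)/def2-SVP, 54.8 kcal/mol at M06-2X/def2-TZVP and 55.6 kcal/mol at ωB97M-V/def2-TZVP.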